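`c1cc(C2CCC2)c[n:5]c1.C[C:2](=[O:8])[O:9][OH:4]`

Which bonds have to be made and broken between N5, O4, O9, H4 and O8? Put the step on the board and read it from left to right: `c1cc(C2CCC2)c[n:5]c1.C[C:2](=[O:8])[O:9][OH:4]>>c1cc(C2CCC2)c[n+:5]([O-:4])c1.C[C:2]([OH:8])=[O:9]`. As drawn, from left to right, this step is an oxidation of a pyridine at nitrogen to its N-oxide by a peracid.

What are you looking at on the left? One molecule is a pyridine, `c1c[n:5]cc(C2CCC2)c1`: a six-membered ring of five carbons and N5, with a cyclobutyl group on one ring carbon and one further ring carbon between that carbon and N5. The other is peracetic acid, `C[C:2](=[O:8])[O:9][OH:4]`: a methyl group stands on C2, C2 is doubly bonded to O8 and singly bonded to O9, and the chain carries on from O9 to O4 and ends at H4. And on the right? You find the N-oxide, `[O-][n+]1cccc(C2CCC2)c1`, and acetic acid, `CC(=O)O`.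

Now count the changes. Two bonds are new: N5-O4 joins the ring nitrogen to the oxygen that carried H4, and H4-O8 forms at the oxygen that was doubly bonded to C2. Two bonds are gone: the peroxide link O4-O9 breaks, and O4-H4 breaks as well. O4 passes from O9 to N5, and H4 passes from O4 to O8. What happens at C2? C2-O8 drops to a single bond, and O9-C2 rises to a double bond. What about the formal charges? The left side has none. On the right, N5 bears a formal positive charge, with two ring carbons and O4 as its neighbours, and O4 bears a formal negative charge, with N5 as its one bonded partner.

By reaction energy is meant the difference between the separate, relaxed molecules of the two sides; only the level of the energy changes: the geometries are those of B3LYP-D3(BJ)/def2-SVP; the energies are electronic, in the gas phase. The reaction energy of this step is -26.1 kcal/mol at B3LYP-D3(BJ)/def2-SVP, -25.3 kcal/mol at B3LYP-D3(BJ)/def2-TZVP: the reaction energy shifts by +0.8 kcal/mol. For this class (58 counted steps), shifts run from +0.8 kcal/mol to +1.5 kcal/mol in eight cases of ten, with a median of +0.9 kcal/mol; among those counted, this step lies at the lower end of that span. With a further step of this class in hand, the estimate of the reaction energy at B3LYP-D3(BJ)/def2-TZVP is the value at B3LYP-D3(BJ)/def2-SVP plus 0.9 kcal/mol, usually to within 0.6 kcal/mol, that span's farthest reach from its median; what the margin covers is the shift's spread among the counted steps, not the error of either level. This step by the rule: -26.1 kcal/mol plus 0.9 kcal/mol comes to -25.2 kcal/mol; the value computed at B3LYP-D3(BJ)/def2-TZVP is -25.3 kcal/mol, 0.1 kcal/mol away, inside the margin.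

How often such an estimate holds was counted on some computed cases of the class; for further cases it may hold less often.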